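Let us begin with what the forecaster had on the board and what it did not. It saw the structures, the bonds that change, the level and the medium, and it saw no number of the calculation: no energy, no length, no charge. We take it slowly, from the same starting point. Here is the step as drawn: `C[C:5](Cl)=[C:4]=O.CC(C(C)C)=[C:3]=[O:7]>>C/C(C(C)C)=[C:3]1\[C@@:5](C)(Cl)[C:4](=O)[O:7]1`.

The step drawn here, read from left to right, is a [2+2] cycloaddition of two ketenes to a 4-alkylidene beta-lactone (the diketene type).

Partner A is `C[C:5](Cl)=[C:4]=O`, which bears C4 and C5, and partner B is `CC(=[C:3]=[O:7])C(C)C`, which bears C3 and O7.

Let us walk through the labels. In partner A, C5 carries a methyl group and a chlorine, and C4 is the central carbon of the ketene, bound to C5 and to an oxygen. In partner B, C3 is the central carbon and O7 is its oxygen, and the carbon next to C3 carries a methyl and an isopropyl group. Two bonds form, C5-C3 and C4-O7. C5-C4 drops to a single bond, and so does C3-O7. The drawn product has a four-membered lactone ring with an exocyclic alkylidene. C5 ends up as a quaternary centre bearing the methyl and the chlorine. Let us keep C3, C5, C4 and O7 in view as we go on.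

From these structures the forecaster reasoned that each new bond would pair a nucleophilic site of one ketene with an electrophilic site of the other. It reasoned that C5 would attack C3, and that O7 would close onto C4. The chlorine should make C4 a better acceptor for the oxygen, and the two alkyl groups should make O7 a better donor. The forecaster expected C5-C3 to lead as the stronger, more covalent contact. It expected C4-O7 to stay noticeably longer. The isopropyl group and the quaternary centre forming at C5 should raise the barrier above that of a bare ketene pair. The push-pull pairing of the substituents should lower it again. The forecaster concluded with one figure for the barrier and one for each of the two lengths, and it judged the transition state to be central.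

Now we open the calculation and walk along the path. The step has a saddle point with a single imaginary frequency of 466i cm-1, and the path runs in one stage.

What does the climb cost? Barriers are counted from the separated molecules; unless something else is named they are given in electronic energy, in the gas phase, at B3LYP-D3(BJ)/def2-SVP. Getting partner A ready takes 13.8 kcal/mol of electronic energy to distort partner A into its transition-state shape at B3LYP-D3(BJ)/def2-SVP in the gas phase. Partner B needs 17.3 kcal/mol of electronic energy to distort partner B into its transition-state shape at B3LYP-D3(BJ)/def2-SVP in the gas phase. Against these stands an electronic interaction energy of -12.5 kcal/mol between the two distorted partners at the transition state at B3LYP-D3(BJ)/def2-SVP in the gas phase. Across the whole step the calculation has a reaction energy of -38.2 kcal/mol in electronic energy between the separate, relaxed molecules of the two sides at B3LYP-D3(BJ)/def2-SVP in the gas phase. For the climb to the saddle point we find an 18.7 kcal/mol barrier in electronic energy above the separated molecules at B3LYP-D3(BJ)/def2-SVP in the gas phase. The blind forecast of 20.0 kcal/mol for the barrier in electronic energy above the separated molecules at B3LYP-D3(BJ)/def2-SVP in the gas phase came out 1.3 kcal/mol too high, which counts as a hit.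

Next comes the geometry of that saddle point, one forming bond at a time. Between the two carbons the optimised structure has a C5-C3 distance of 2.01 Å at the transition state. The forecast of 2.05 Å for C5-C3 came out 0.04 Å too long, which counts as a hit. Across the other gap, between carbon and oxygen, we read a C4-O7 distance of 2.16 Å. On that contact, the forecast of 2.35 Å for C4-O7 came out 0.19 Å too long. The path arrives in the end at a C5-C3 distance of 1.51 Å at the product end of the path and a C4-O7 distance of 1.38 Å.

We go back to the saddle point and turn to the bonding. Bond orders are Wiberg bond orders in the IAO basis and charges are IAO charges. How far has each bond come? The two new contacts carry a C5-C3 bond order of 0.40 at the transition state and a C4-O7 bond order of 0.18. The two links that stay in the ring carry a C5-C4 bond order of 1.30 and a C3-O7 bond order of 1.51.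

How much charge has crossed between the partners? Partner A has given up 0.23 e of charge at the transition state, and partner B has taken up 0.23 e of charge at the transition state. At the oxygen of partner B the charge goes from -0.31 e on O7 at the reactant end of the path to -0.45 e on O7 at the transition state. At the central carbon of partner A it goes from 0.41 e on C4 at the reactant end of the path to 0.50 e on C4 at the transition state.

What does the motion over the saddle point look like? Of the stretching of the two forming bonds in the imaginary mode, C5-C3 makes up 61%. Along the path C4-O7 lags behind C5-C3. Now the progress of each new bond: C5-C3 has covered 40% of the way to its product bond order at the transition state, and C4-O7 has covered 18% of the way to its product bond order. On average the two forming bonds stand at 29% of their change in bond order. The blind forecast that the transition state would be central does not hold: the transition state is early.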